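`[CH:2]#[N+:3][CH2-:1].CC(C)(C)[C:7]#[CH:8]>>CC(C)(C)[C:7]1=[CH:8][CH:2]=[N:3][CH2:1]1`

`[CH:2]#[N+:3][CH2-:1].Fc1ccc([C:7]#[CH:8])cc1>>Fc1ccc([C:7]2=[CH:8][CH:2]=[N:3][CH2:1]2)cc1`

Each of the two reactions drawn here, read from left to right, is a 1,3-dipolar cycloaddition of a nitrile ylide to an alkyne.

The single change between the two structures is the group on C7: the tert-butyl member carries a tert-butyl group there, attached through a carbon bearing three methyl groups, and the 4-fluorophenyl member carries a phenyl ring with fluorine opposite its point of attachment. Both members share the nitrile ylide. In it, N3 stands between C2 and C1: C2 bears one hydrogen and is joined to N3 by a triple bond, while C1 is a methylene end. N3 carries the formal positive charge and C1 the formal negative one. The other molecule in each member is a terminal alkyne, in which C8 bears one hydrogen and is triple-bonded to C7. Two bonds form, C2-C8 and C1-C7, and no bond breaks in the drawing. C8-C7 drops to a double bond, and the triple bond at N3 becomes a carbon-nitrogen double bond. The changed group therefore sits directly on a reacting atom, one that acquires a new bond. Each product is a neutral five-membered ring of C7, C8, C2, N3 and C1, with the group still on C7, next to the methylene carbon C1.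

The energies at both levels rest on the geometries optimised at B3LYP-D3(BJ)/def2-SVP; two barriers that lie 1.0 kcal/mol or less apart count as too close to call; both members' barriers are counted from the separated molecules; the numbers compared are electronic energies in the gas phase.

For the tert-butyl member the barrier at M06-2X/def2-TZVP is 11.9 kcal/mol, for the 4-fluorophenyl member it is 9.4 kcal/mol; the gap is 2.5 kcal/mol, and the lower barrier is the 4-fluorophenyl member's.

The tert-butyl member's barrier stands at 11.4 kcal/mol and the 4-fluorophenyl member's at 9.2 kcal/mol at ωB97M-V/def2-TZVP: the two lie 2.2 kcal/mol apart, and the 4-fluorophenyl member has the lower barrier.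

Between M06-2X/def2-TZVP and ωB97M-V/def2-TZVP the two barriers move by -0.5 kcal/mol (the tert-butyl member) and -0.2 kcal/mol (the 4-fluorophenyl member): the gap (the 4-fluorophenyl member's barrier less the tert-butyl member's) goes from -2.5 kcal/mol to -2.2 kcal/mol and so moves by 0.3 kcal/mol.

Over 218 counted pairs, made of 239 reactions of this class, the same change of level moves a barrier by 0.4 kcal/mol in the median and a pair's gap by 0.2 kcal/mol, sizes without sign; eight of ten gaps move by 0.3 kcal/mol or less; 131 of the pairs have a gap that is called at M06-2X/def2-TZVP: at ωB97M-V/def2-TZVP the order is kept in 126 of these, turned round in none and too close to call in 5; this pair is among those counted.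

Turning to a further pair of the class, the gap at M06-2X/def2-TZVP stands for the gap at ωB97M-V/def2-TZVP, give or take 0.3 kcal/mol in eight cases of ten; against a gap's 0.2 kcal/mol, a barrier's own median move is 0.4 kcal/mol: twice as much or more; these numbers leave aside how near either level comes to the truth.

The gap of this pair moves by 0.3 kcal/mol, which lies within the 0.3 kcal/mol that covers eight cases of ten; the 4-fluorophenyl member has the lower barrier at M06-2X/def2-TZVP and at ωB97M-V/def2-TZVP alike: the order holds.

How often such an estimate holds was counted on some computed cases of the class; for further cases it may hold less often.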